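`[CH2:9]=[N+:6]=[N-:7].C[C:1](C)=[CH:8]Oc1ccccc1`

Student: What does swapping the group on C8 from dimethoxymethyl to phenoxy do to the barrier of this ring closure, and what does the transition state look like in each case?

Tutor: A good place to begin is the drawing, with the atoms numbered. The phenoxy member runs as `[CH2:9]=[N+:6]=[N-:7].C[C:1](C)=[CH:8]Oc1ccccc1>>C[C:1]1(C)[N:7]=[N:6][CH2:9][C@H:8]1Oc1ccccc1`, and the dimethoxymethyl member runs as `[CH2:9]=[N+:6]=[N-:7].COC(OC)[CH:8]=[C:1](C)C>>COC(OC)[C@@H:8]1[CH2:9][N:6]=[N:7][C:1]1(C)C`. Read the labels in the same way for both. C9, the methylene end of the small three-atom partner, forms a new bond to C8. N7, the terminal nitrogen of that partner, forms a new bond to C1, the carbon with two methyl groups. C8-C1 drops to a single bond, and C9-N6 drops to a single bond. Two bonds form, and the product holds a ring of five atoms.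

Now look at where the change sits. The varied group stands directly on C8, an atom that takes on a new bond in this step. In the phenoxy member an oxygen is attached to C8; in the dimethoxymethyl member it is a carbon bearing two methoxy groups. That leaves three things to ask. What happens to the barrier? What happens at each of the two new bonds? Where does each reaction end?

Let us fix the ground rules for the energies: the level is ωB97M-V/def2-TZVP//B3LYP-D3(BJ)/def2-SVP in the gas phase, the energies are given in electronic energy and a barrier is counted from the separated molecules, unless something else is named. On the barrier itself, going from the dimethoxymethyl member to the phenoxy member raises the barrier in electronic energy above the separated molecules at ωB97M-V/def2-TZVP//B3LYP-D3(BJ)/def2-SVP in the gas phase by 1.9 kcal/mol, from 17.7 kcal/mol to 19.6 kcal/mol.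

Next, the transition states, one bond at a time. The changed group stands on C8, and the bond to ask about next is C9-C8. How long is it in each member? C9-C8 at the transition state of the phenoxy member, 2.21 Å, is shorter than that bond at the transition state of the dimethoxymethyl member, 2.26 Å. The other new bond is N7-C1, at the far end of the forming ring. To compare how far the bonds have come, note that bond orders are Wiberg bond orders in the IAO basis, at B3LYP-D3(BJ)/def2-SVP. On that basis, the two members are about the same in the N7-C1 distance, the share of its change in bond order that C9-C8 has made and the share of its change in bond order that N7-C1 has made, all at the transition state. And where on the path do these saddle points lie? The transition state is early in both members.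

Now take the end of the step, with the ring closed. For the two products, the reaction energy in electronic energy between the separate, relaxed molecules of the two sides at ωB97M-V/def2-TZVP//B3LYP-D3(BJ)/def2-SVP in the gas phase for the phenoxy member, -38.5 kcal/mol, is higher than that for the dimethoxymethyl member, -40.4 kcal/mol.

One more pair is worth your attention, from the method behind the geometries, and you can set it beside the barriers above yourself: the barrier in electronic energy above the separated molecules at B3LYP-D3(BJ)/def2-SVP in the gas phase for the dimethoxymethyl member, 13.8 kcal/mol, is lower than that for the phenoxy member, 16.2 kcal/mol.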